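`COc1ccc(/[CH:1]=[CH:8]\[CH2:4][O:5][C:6](C(F)(F)F)=[NH:7])cc1`

N7-C1 and O5-C4 are the bonds to look for in this drawing: `COc1ccc(/[CH:1]=[CH:8]\[CH2:4][O:5][C:6](C(F)(F)F)=[NH:7])cc1>>COc1ccc([C@H:1]([CH:8]=[CH2:4])[NH:7][C:6](C(F)(F)F)=[O:5])cc1`. The step drawn here, read from left to right, is a [3,3]-sigmatropic rearrangement of an allylic imidate to an amide (the Overman type).

N7-C1 is the bond to make, and O5-C4 is the bond to break. On the left stands the imidate. Its carbon C6 carries a trifluoromethyl group, a single bond to O5 and a double bond to N7, and N7 bears one hydrogen. O5 is tied to the methylene carbon C4, C4 is tied to C8, and C8 is joined to C1 by a double bond. That double bond is drawn cis, with C4 and the aryl ring on opposite ends of it and on one side. C8 and C1 each hold one hydrogen. The aryl ring on C1 has a methoxy group para to the chain.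

On the right stands the amide, a trifluoroacetamide of an allylic amine. C6-O5 rises to a double bond, and this is the carbonyl group of the amide. N7-C6 drops to a single bond, and N7 is now an amide nitrogen with one hydrogen, bonded to C6 and C1. C8-C1 drops to a single bond and C4-C8 rises to a double bond, and the chain now ends in a vinyl group with C4 as its methylene end. C1 carries four different groups: N7, that vinyl group, the aryl ring and one hydrogen. The product is drawn with one defined configuration at this carbon.

All energies are electronic energies in the gas phase; by reaction energy is meant the difference between the reactant and the product, each at its lowest located minimum; both levels are run on one set of geometries, from B3LYP-D3(BJ)/def2-SVP. From B3LYP-D3(BJ)/def2-SVP to B3LYP-D3(BJ)/def2-TZVP this step's reaction energy goes from -16.9 kcal/mol to -17.4 kcal/mol, a shift of -0.5 kcal/mol. In this class, with 279 steps counted, the same change of level shifts the reaction energy by +1.6 kcal/mol in the median, by +0.6 kcal/mol to +2.5 kcal/mol in eight of ten; this step is among those counted and lies under that span. On a further step of the class, its reaction energy at B3LYP-D3(BJ)/def2-SVP plus 1.6 kcal/mol stands for the one at B3LYP-D3(BJ)/def2-TZVP, with a margin of 1.0 kcal/mol (how far that span reaches from its median); the margin is on the shift between the two levels alone, not on how accurate either level is. Applied to this step, the rule turns -16.9 kcal/mol into -15.3 kcal/mol (plus 1.6 kcal/mol); at B3LYP-D3(BJ)/def2-TZVP the calculation gives -17.4 kcal/mol; the difference, 2.1 kcal/mol, is outside the margin.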